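`CC/[CH:3]=[N+:4](/C)[O-:8].C/[CH:1]=[CH:2]\C(F)(F)F`

Five atoms form the ring in which the bonds change: C3, N4 and O8 on one molecule, C1 and C2 on the other. A sceptic reads the drawing before any number, atom by atom. The step as drawn is `CC/[CH:3]=[N+:4](/C)[O-:8].C/[CH:1]=[CH:2]\C(F)(F)F>>CC[C@H:3]1[N:4](C)[O:8][C@@H:1](C)[C@H:2]1C(F)(F)F`. As drawn, from left to right, this step is a 1,3-dipolar cycloaddition of a nitrone to an alkene.

One molecule is `CC/[CH:3]=[N+:4](/C)[O-:8]`. C3 bears an ethyl group and one hydrogen and is double-bonded to N4. N4 bears a methyl group and the formal positive charge, and it is singly bonded to O8, which bears the formal negative charge. The other molecule is `C/[CH:1]=[CH:2]\C(F)(F)F`. C1 bears a methyl group, C2 bears the trifluoromethyl group, and C1 and C2 are joined by a double bond. Comparing the two sides of the arrow, two bonds form: C3-C2 and O8-C1. In the same step C3-N4 drops to a single bond and C2-C1 drops to a single bond. N4 and O8 stay joined in the drawn product, inside a five-membered ring that holds C3, N4, O8, C1 and C2. The transition state on this path is exo, with the methyl group on C1 as the reference group.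

Numbers come next, and each needs its terms stated. Energies are given in electronic energy at B3LYP-D3(BJ)/def2-SVP in the gas phase and a barrier is counted from the complex of the two partners, unless something else is named. Bond orders are Wiberg bond orders in the IAO basis and charges are IAO charges.

Now test the two forming bonds at a point on the climb. How far do C3 and O8 stand from C2 and C1 there? At 25% of the stretch of the path in which the bonds change, the electronic energy at B3LYP-D3(BJ)/def2-SVP in the gas phase is 10.0 kcal/mol above the complex of the two partners, with C3-C2 at 2.59 Å (bond order 0.10), O8-C1 at 2.35 Å (0.14).

Where does the transition state lie? The transition state comes at 52% of the stretch of the path in which the bonds change. What do C3 and O8 show at that point? At 52% of the stretch of the path in which the bonds change, the electronic energy at B3LYP-D3(BJ)/def2-SVP in the gas phase is 15.1 kcal/mol above the complex of the two partners, with C3-C2 at 2.25 Å (bond order 0.36), O8-C1 at 2.06 Å (0.37). Note that at 52% of that stretch the path is not yet at its end: the energy there lies 36.8 kcal/mol above the minimum at the product end of the path. The calculation gives a reaction energy of -21.7 kcal/mol in electronic energy between the minima at the two ends of the path at B3LYP-D3(BJ)/def2-SVP in the gas phase.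

How high is the barrier, and what does a second level of theory make of it? Along this path the calculation finds a 15.1 kcal/mol barrier in electronic energy above the complex of the two partners at B3LYP-D3(BJ)/def2-SVP in the gas phase. Beside it stands an 18.1 kcal/mol barrier in electronic energy above the complex of the two partners at ωB97M-V/def2-TZVP//B3LYP-D3(BJ)/def2-SVP in the gas phase.

One question remains: do C3-C2 and O8-C1 change together, or one after the other? Along the path O8-C1 and C3-C2 change together.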